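Which groups sit on or next to the atoms that react? Start from the methoxy member, `CO[C:3]1=[CH:10][C@@H:7]2[CH:5]=[CH:4][C@@:8]1(C)[O:1][C:6]2=O`. C3, C10, C7, C5, C4 and C8 make up a six-membered carbon ring, and a lactone bridge links C7 to C8. O1 sits on C8, the carbonyl carbon C6 sits on C7, and O1 is bonded to C6. C8 carries a methyl group and C7 carries a hydrogen. C3 is bonded directly to C8 and double-bonded to C10, and C10 is bonded to C7. From C7 the ring also runs through C5 and C4 back to C8, with a double bond between C5 and C4.

What does the reaction do to this skeleton? It is drawn as `CO[C:3]1=[CH:10][C@@H:7]2[CH:5]=[CH:4][C@@:8]1(C)[O:1][C:6]2=O>>CO[c:3]1[c:8](C)[cH:4][cH:5][cH:7][cH:10]1.O=[C:6]=[O:1]`. Two bonds break, C7-C6 and C8-O1. The bridge leaves as carbon dioxide, and the ring that remains is drawn as a benzene ring. All four members share this step, with the same labels on the reacting atoms.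

What differs from member to member? Only the group on C3, one bond from the bridgehead C8 and two bonds from the bridgehead C7. The hydroxymethyl member is `C[C@:8]12[CH:4]=[CH:5][C@H:7]([C:6](=O)[O:1]1)[CH:10]=[C:3]2CO`, the methylthio member is `CS[C:3]1=[CH:10][C@H:7]2[CH:5]=[CH:4][C@:8]1(C)[O:1][C:6]2=O` and the trifluoromethyl member is `C[C@@:8]12[CH:4]=[CH:5][C@@H:7]([C:6](=O)[O:1]1)[CH:10]=[C:3]2C(F)(F)F`. In the methoxy and methylthio members the atom bonded to C3 is a heteroatom, oxygen in one and sulfur in the other, and it carries a methyl group. In the hydroxymethyl and trifluoromethyl members that atom is a carbon, bearing a hydroxyl group in the one and three fluorines in the other.

What should such a group do to the barrier? From the structures one would expect a group on C3 to act on the C3-C10 double bond and on the neighbouring bridgehead. The forecaster reasoned that the methoxy and methylthio groups would push electron density into that double bond and would ease the departure of O1. It judged that the methylthio group would be the softer donor and would give the lowest barrier. It expected that the methoxy group would come next. The forecaster thought that the hydroxymethyl group would behave as a neutral alkyl substituent and would mark the unperturbed barrier. It argued that the trifluoromethyl group would withdraw density from the bridgehead and would give the highest barrier.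

How high are the barriers? Unless something else is named, an energy here is an electronic energy at ωB97M-V/def2-TZVP on geometries from B3LYP-D3(BJ)/def2-SVP in the gas phase, and a barrier is counted from the reactant at its lowest located minimum. The blind forecast that the barriers would rise in the order the methylthio member, the methoxy member, the hydroxymethyl member and the trifluoromethyl member does not hold: in rising order of the barrier in electronic energy above the reactant at its lowest located minimum at ωB97M-V/def2-TZVP//B3LYP-D3(BJ)/def2-SVP in the gas phase: the hydroxymethyl member, 16.9 kcal/mol, and the trifluoromethyl member, 17.3 kcal/mol, about the same; the methoxy member, 18.9 kcal/mol, and the methylthio member, 19.0 kcal/mol, about the same. The calculation gives a range of 2.1 kcal/mol between the lowest and the highest value of the barrier in electronic energy above the reactant at its lowest located minimum at ωB97M-V/def2-TZVP//B3LYP-D3(BJ)/def2-SVP in the gas phase in the series. Beside it stands a range of 2.1 kcal/mol between the lowest and the highest value of the barrier in electronic energy above the reactant at its lowest located minimum at B3LYP-D3(BJ)/def2-SVP in the gas phase in the series.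

Which other quantity changes from member to member? The first candidate is the reaction energy. In rising order of the reaction energy in electronic energy between the separate, relaxed molecules of the two sides at ωB97M-V/def2-TZVP//B3LYP-D3(BJ)/def2-SVP in the gas phase: the trifluoromethyl member, -42.3 kcal/mol; the hydroxymethyl member, -40.6 kcal/mol, and the methoxy member, -40.5 kcal/mol, and the methylthio member, -39.9 kcal/mol, about the same.

The next candidates are taken from the transition state itself. For what follows, the charges are IAO charges and the bond orders are of Wiberg's kind, in the IAO basis, at B3LYP-D3(BJ)/def2-SVP.

How far has the reaction come at that point? The transition state is early in all four members. The two breaking bonds have made 38% of their change in bond order on average at the transition state of the methoxy member, and the two breaking bonds have made 38% of their change in bond order on average at the transition state of the hydroxymethyl member. The two breaking bonds have made 39% of their change in bond order on average at the transition state of the methylthio member, and the two breaking bonds have made 39% of their change in bond order on average at the transition state of the trifluoromethyl member.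

How evenly do the two breaking bonds change? The calculation assigns a synchronicity of 0.65 at the transition state of the methoxy member and a synchronicity of 0.66 at the transition state of the hydroxymethyl member. Beside these stand a synchronicity of 0.67 at the transition state of the methylthio member and a synchronicity of 0.71 at the transition state of the trifluoromethyl member.

Which of the two bonds has moved further? At the transition state of the methoxy member, C8-O1 is further along than C7-C6, and C8-O1 is further along than C7-C6 at the transition state of the hydroxymethyl member. The methylthio and trifluoromethyl members remain: C8-O1 is further along than C7-C6 at the transition state of the methylthio member, and at the transition state of the trifluoromethyl member, C8-O1 is further along than C7-C6.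

Where does the charge sit on the four atoms of the breaking bonds? Start with the oxygen of the bridge, where the calculation locates -0.42 e on O1 at the transition state of the methoxy member and -0.43 e on O1 at the transition state of the hydroxymethyl member. Alongside come -0.42 e on O1 at the transition state of the methylthio member and -0.41 e on O1 at the transition state of the trifluoromethyl member. The bridgehead bonded to C3 and to the methyl group shows 0.20 e on C8 at the transition state of the methoxy member and 0.21 e on C8 at the transition state of the hydroxymethyl member. The same atom carries 0.21 e on C8 at the transition state of the methylthio member and 0.21 e on C8 at the transition state of the trifluoromethyl member.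

That leaves the two atoms of the carbon-carbon bond that breaks. The methoxy member has -0.17 e on C7 at the transition state of the methoxy member and 0.52 e on C6. In the hydroxymethyl member the pair reads -0.18 e on C7 at the transition state of the hydroxymethyl member and 0.52 e on C6. For the methylthio member there are -0.17 e on C7 at the transition state of the methylthio member and 0.53 e on C6. The trifluoromethyl member closes with -0.18 e on C7 at the transition state of the trifluoromethyl member and 0.53 e on C6.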